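Here is the reaction as drawn: `C[Si](C)(C)C/[N:5]=[C:2](\C)[N:6]=[N+:4]=[N-:9]>>C[Si](C)(C)C[n:5]1[c:2](C)[n:6][n:4][n:9]1`. Start with what sits on the reacting atoms. C2 carries a methyl group. N5 carries a methylene group, and that methylene carries the trimethylsilyl group, so the silicon stands two bonds away from N5 and has no bond on the list of those that change. C2 is the carbon of an imine, with a double bond to N5 and a single bond to N6. The stereo marks in the drawing put the methylene on N5 and the methyl on C2 on the same side of that double bond. N6 opens an azide group, a chain of three nitrogens running N6, N4, N9, with a formal plus charge on N4 and a formal minus charge on N9. One molecule holds every atom the step needs, and there is no second partner to bring in.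

Now go to the product, a tetrazole, `C[c:2]1[n:6][n:4][n:9][n:5]1C[Si](C)(C)C`. Walk round its ring: N5, C2, N6, N4, N9 and back to N5. That makes five ring atoms, one carbon and four nitrogens. The two ends of the chain have met: N5-N9 forms, and it is the one new bond. No bond breaks as drawn, and no atom leaves. N5-C2 drops to a single bond and C2-N6 rises to a double bond, so the double bond that sat between N5 and C2 now sits between C2 and N6; N6-N4 also drops to a single bond. The formal charges on N4 and N9 are gone from the drawing of the product. N5 now has three neighbours: C2, N9 and the methylene. The methyl group stays on C2 and the methylene stays on N5, so these two groups end up on neighbouring ring atoms. What remains to ask is how high the barrier to this closure is.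

No structure was relaxed in a solvent: each number there rests on single points at the gas-phase geometries and is set against the gas phase; energies are electronic, at B3LYP-D3(BJ)/def2-SVP, the barrier counted from the minimum at the reactant end of the path; 0.5 kcal/mol or less counts as about the same. The calculation gives this ring closure a barrier of 13.4 kcal/mol in the gas phase. For acetonitrile, the conductor-like model lowers the barrier by 1.0 kcal/mol; SMD lowers it by 1.7 kcal/mol. For toluene, the conductor-like model lowers the barrier by 0.5 kcal/mol; SMD lowers it by 1.1 kcal/mol: the first counts as about the same as in the gas phase. Between the two solvents in the conductor-like model the barrier differs by 0.5 kcal/mol, which counts as about the same. The charges are IAO charges. The labelled atoms are C2, N4, N5, N6 and N9 of the drawn chain, and at them N5-N9 forms, N5-C2 and N6-N4 drop to single bonds and C2-N6 rises to a double bond. The labelled atoms bear 0.24 e less charge, whatever its sign, at the transition state than at the reactant end of the path. Of every 100 steps computed alike whose labelled atoms bear over 0.10 e less charge, signs aside, at the transition state, acetonitrile in the conductor-like model lowers the barrier in 31, leaves it about the same in 36 and raises it in 33: this step is one of the 31 with the lower barrier; in SMD acetonitrile lowers this step's barrier.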